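A forecaster working from the structures alone had the drawn molecules in front of it, along with the list of bonds that change, and it had no number from the calculation: no energy, no length, no charge. The step as drawn is `C[Se@@:9](=[O:6])[CH2:3][CH2:7]C(F)(F)C(F)(F)F>>C[Se:9][OH:6].FC(F)(F)C(F)(F)[CH:7]=[CH2:3]`.

As drawn, from left to right, this step is a selenoxide syn elimination.

In the reactant, `C[Se@@:9](=[O:6])[CH2:3][CH2:7]C(F)(F)C(F)(F)F`, selenium Se9 is bonded to a methyl group, to the oxygen O6 and to the methylene carbon C3. C3 is bonded to C7, and C7 carries H7, a second hydrogen and the pentafluoroethyl group. On the product side stand `C[Se:9][OH:6]` and `[CH2:3]=[CH:7]C(F)(F)C(F)(F)F`. Reading across the arrow, H7-O6 forms, while H7-C7 and C3-Se9 break. C7-C3 rises to a double bond, and Se9-O6 drops to a single bond. The reacting atoms H7, O6, Se9, C3 and C7 form a ring of five atoms at the transition state.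

The forecaster reasoned that the fluorinated group on C7 would acidify H7 and would help the transfer of that hydrogen to O6. It expected the same inductive pull to leave the forming double bond electron-poor. It thought that the alkene would gain no strong stabilization. It argued that the breaking C3-Se9 bond would get little help from charge delocalization. The forecaster concluded that the barrier would stay in an ordinary range and perhaps be slightly raised. It reasoned that the basic oxygen would pull the acidic H7 readily. The forecaster pictured H7-C7 and C3-Se9 as moderately stretched at the transition state. It concluded that the alkene would be only partly developed at that point and that the transition state would be central.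

The calculation takes up these questions one at a time, beginning with the geometry of the bond to the migrating hydrogen. The optimised structures have H7-C7 at 1.10 Å at the reactant end of the path and H7-C7 at 1.38 Å at the transition state. The forecast of 1.35 Å for H7-C7 is 0.03 Å shorter than the calculated value and counts as a hit. The selenium side of the ring has C3-Se9 at 2.00 Å at the reactant end of the path and C3-Se9 at 2.38 Å at the transition state. For this bond, the forecast of 2.35 Å for C3-Se9 is 0.03 Å shorter than the calculated value and counts as a hit. At the receiving oxygen, the saddle point has H7-O6 at 1.23 Å, set against H7-O6 at 0.97 Å at the product end of the path.

The next question concerns the electrons in the ring. The charges are IAO charges and the bond orders are of Wiberg's kind, in the IAO basis, at B3LYP-D3(BJ)/def2-SVP. Selenium shows Se9 with a charge of 1.10 e at the reactant end of the path and Se9 with a charge of 0.78 e at the transition state. The oxygen shows O6 with a charge of -0.87 e at the reactant end of the path and O6 with a charge of -0.70 e at the transition state. The methylene carbon shows C3 with a charge of -0.41 e at the reactant end of the path and C3 with a charge of -0.28 e at the transition state. Its neighbour shows C7 with a charge of -0.28 e at the reactant end of the path and C7 with a charge of -0.34 e at the transition state.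

Turning to the bonds themselves, the saddle point has H7-C7 with a bond order of 0.43 and H7-O6 with a bond order of 0.45. The heavy atoms of the ring have C3-Se9 with a bond order of 0.54, C7-C3 with a bond order of 1.30 and Se9-O6 with a bond order of 1.08. The bond order of H7-C7 at the transition state, 0.43, is smaller than that of C3-Se9, 0.54. Counted between the two ends of the path, H7-O6 has made 52% of its change in bond order at the transition state, and H7-C7 has made 52% of its change in bond order. Along the path H7-C7 and H7-O6 change together, and at the transition state, H7-C7 and H7-O6 are about equally far along. For the carbon-selenium bond, C3-Se9 has made 36% of its change in bond order at the transition state. At the transition state, H7-C7 is further along than C3-Se9, and H7-O6 is further along than C3-Se9 at the transition state. On average the three forming and breaking bonds stand at 47% of their change in bond order at the transition state. The blind forecast that the transition state would be central holds: the transition state is central. The path has a single stage.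

What remains is the energy of the step. The level is ωB97X-D/def2-TZVP//B3LYP-D3(BJ)/def2-SVP in the gas phase and the energies are given in electronic energy, unless something else is named; a barrier is counted from the reactant at its lowest located minimum. Between the two sides of the arrow, the calculation arrives at a reaction energy of 5.8 kcal/mol in electronic energy between the separate, relaxed molecules of the two sides at ωB97X-D/def2-TZVP//B3LYP-D3(BJ)/def2-SVP in the gas phase. Going from the gas phase to a conductor-like polarizable continuum model of acetonitrile at B3LYP-D3(BJ)/def2-SVP, in electronic energy, raises the barrier, counted from the reactant at its lowest located minimum, by 2.1 kcal/mol. Going from the gas phase to a conductor-like polarizable continuum model of toluene at B3LYP-D3(BJ)/def2-SVP, in electronic energy, raises the barrier, counted from the reactant at its lowest located minimum, by 1.1 kcal/mol. The last question is how high the barrier stands across the functionals and basis sets, all on one set of geometries. With the saddle point and the minima on both sides kept as optimised at B3LYP-D3(BJ)/def2-SVP, the barrier in electronic energy above the reactant at its lowest located minimum in the gas phase comes to 17.4 kcal/mol at B3LYP-D3(BJ)/def2-SVP, 20.2 kcal/mol at B3LYP-D3(BJ)/6-31G(d), 22.1 kcal/mol at M06-2X/6-31G(d), 18.4 kcal/mol at PBE0-D3(BJ)/def2-SVP and 25.2 kcal/mol at ωB97X-D/def2-TZVP. The blind forecast of 22.0 kcal/mol for the barrier in electronic energy above the reactant at its lowest located minimum at ωB97X-D/def2-TZVP//B3LYP-D3(BJ)/def2-SVP in the gas phase lies 3.2 kcal/mol under the calculated value.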